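What happens to the bonds in `CC[S@@H+:5][Si-:8](c1ccco1)c1ccco1>>CC[S:5][SiH:8](c1ccco1)c1ccco1`, and how high is this step?

Start with the bonds themselves: Si8-H5 has to form and S5-H5 has to break. As drawn, from left to right, this step is a shift of a hydrogen from sulfur to silicon in the Lewis adduct of a silylene with a single thiol molecule, the second half of the insertion into the S-H bond, computed in the gas phase. Now look at what sits on the two reacting atoms. S5 carries the ethyl group and H5. Si8 carries two furan rings, each bound through the ring carbon next to the ring oxygen. S5 and Si8 are bonded on both sides of the arrow, and H5 moves between these two neighbours.

How long are the two bonds at the saddle point? The optimised structure has Si8-H5 at 1.63 Å and S5-H5 at 1.67 Å at the transition state. For the ends of the path, take the bond that H5 leaves and the bond that it reaches: the path starts from an S5-H5 distance of 1.35 Å at the reactant end of the path and arrives at an Si8-H5 distance of 1.49 Å at the product end of the path.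

Distances alone leave the progress of each bond open, and we need a yardstick for it: by bond order is meant the Wiberg bond order in the IAO basis, by charge the IAO charge, at B3LYP-D3(BJ)/def2-SVP. So how far has each bond come? Si8-H5 stands at 63% of its change in bond order at the transition state, and S5-H5 stands at 62% of its change in bond order. At the transition state, Si8-H5 and S5-H5 are about equally far along. Along the path the bonds change in one stage.

Where does the saddle point lie between reactant and product? This is a late transition state. And what of the bond between the two heavy atoms, drawn alike on both sides? The saddle point shows Si8-S5 with a bond order of 0.72 at the transition state.

How do the charges on these two atoms compare as H5 passes over? For S5 the calculation has a charge of 0.14 e on S5 at the reactant end of the path and then a charge of -0.09 e on S5 at the transition state. For Si8 it has a charge of 0.30 e on Si8 at the reactant end of the path and then a charge of 0.52 e on Si8 at the transition state.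

That leaves your second question, so let us turn to the energies: unless something else is named, an energy here is an electronic energy at ωB97X-D/def2-TZVP on geometries from B3LYP-D3(BJ)/def2-SVP in the gas phase and a barrier is counted from the minimum at the reactant end of the path. How high is the climb to the saddle point? The shift of H5 comes out with a barrier of 16.0 kcal/mol above the minimum at the reactant end of the path, in electronic energy at ωB97X-D/def2-TZVP//B3LYP-D3(BJ)/def2-SVP in the gas phase. And where does the step end? The answer is a reaction energy of -48.4 kcal/mol between the minima at the two ends of the path, in electronic energy at ωB97X-D/def2-TZVP//B3LYP-D3(BJ)/def2-SVP in the gas phase.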